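The question is how the reaction `c1ccc([CH:3]=[N+:4]=[N-:7])cc1.C[C:8]#[C:2]C=O>>C[C:8]1=[C:2](C=O)[N:7]=[N:4][C@@H:3]1c1ccccc1` runs, bond by bond, from its two reactants to its ring.

The answer starts from the groups as drawn. In the diazo compound, C3 carries a phenyl group and one hydrogen and is joined by a double bond to N4, which bears the formal positive charge. N4 is joined in turn by a double bond to the end atom N7, which bears the formal negative charge. In the alkyne, C8 and C2 share the triple bond, with a methyl group on C8 and an aldehyde group on C2. The labels pair the atoms across the two molecules: C3 meets C8, and N7 meets C2. Two bonds form, C3-C8 and N7-C2, and a ring of five atoms closes, made of C3, N4, N7, C2 and C8. This ring holds three carbons and two nitrogens. Every atom of both reactants stays in the product. In the product as drawn, C8 and C2 are joined by a double bond and still carry the methyl and aldehyde groups, and N4 and N7 are joined by a double bond. C3-N4 drops to a single bond. C3 now carries four different groups, namely hydrogen, phenyl, N4 and C8, and is drawn with one configuration.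

The step drawn here, read from left to right, is a 1,3-dipolar cycloaddition of a diazo compound to an alkyne.

The path comes next. What follows is electronic energy at B3LYP-D3(BJ)/def2-SVP in the gas phase wherever nothing else is named, with each barrier counted from the complex of the two partners. Bond orders are Wiberg bond orders in the IAO basis.

The distances to watch are those from C3 to C8 and from N7 to C2: at 3% of the stretch of the path in which the bonds change the electronic energy at B3LYP-D3(BJ)/def2-SVP in the gas phase is 10.9 kcal/mol above the complex of the two partners, with C3-C8 at 2.54 Å (bond order 0.08), N7-C2 at 2.68 Å (0.04).

Where does the transition state lie on the way? The transition state comes at 31% of the stretch of the path in which the bonds change. How far have the two forming bonds come in bond order there? The two forming bonds have made 28% of their change in bond order at the transition state, on average: by that measure (under 40% early, over 60% late) it is early; where it lies on the way, in per cent of the stretch, is another measure. Which of the two, C3-C8 or N7-C2, has come further there? C3-C8 is further along than N7-C2 at the transition state. How high is that transition state? The calculation finds a barrier in electronic energy above the complex of the two partners at B3LYP-D3(BJ)/def2-SVP in the gas phase that comes to 18.3 kcal/mol. Beside it stands a barrier in electronic energy above the complex of the two partners at ωB97M-V/def2-TZVP//B3LYP-D3(BJ)/def2-SVP in the gas phase that comes to 18.7 kcal/mol.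

Do C3-C8 and N7-C2 change together or one after the other? Along the path C3-C8 changes before N7-C2. At what point of the stretch does each of them reach the middle of its change? C3-C8 is half changed at 39% of the stretch of the path in which the bonds change, and N7-C2 is half changed at 64% of that stretch. The path has a single stage.

Look once more at the four atoms C3, C8, N7 and C2: at 99% of the stretch of the path in which the bonds change the electronic energy at B3LYP-D3(BJ)/def2-SVP in the gas phase is 25.3 kcal/mol below the complex of the two partners, with C3-C8 at 1.53 Å (bond order 0.97), N7-C2 at 1.54 Å (0.98). At 99% of that stretch the path is not yet at its end: the energy there lies 14.1 kcal/mol above the minimum at the product end of the path. For the step as drawn, the calculation gives a reaction energy of -39.4 kcal/mol in electronic energy between the minima at the two ends of the path at B3LYP-D3(BJ)/def2-SVP in the gas phase. On the same geometries the more reliable ωB97M-V/def2-TZVP gives this step a reaction energy of -46.6 kcal/mol.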